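The problem as it is set: propene and dimethyl ether are written as adding to each other in a single step, `C[CH:3]=[CH2:2].C[O:7][CH3:1]>>C[O:7][CH2:2][CH:3](C)[CH3:1]`. How high is the barrier of this step, and what is its reaction energy? The convention of the answer is this: barriers are counted from the separate reactants, each as the data set optimised it on its own; unless something else is named they are given in electronic energy, in the gas phase, at B3LYP-D3/TZVP. The RGD1 data set reports no path followed from this saddle point at a DFT level; it assigned the saddle point to this reaction with a trained classifier; the energies, at B3LYP-D3/TZVP, are the set's own, and the bond orders and charges are ours, at B3LYP-D3(BJ)/def2-SVP on the set's geometries.

What has to be known before anything else? Which bonds change, and that can be read off the drawn structures. In the reactants C1 is a methyl carbon bonded to O7, and C2 and C3 are the two carbons of the double bond of `[CH2:2]=[CH:3]C`, C2 being the methylene end and C3 the carbon that bears the methyl group. In the product O7 is bonded to C2, and C1 is bonded to C3. So C1-O7 breaks, C1-C3 forms, O7-C2 forms, and C3-C2 drops to a single bond. The four reacting atoms C1, O7, C2 and C3 make a ring of four at the transition state, and the product side is one molecule, `COCC(C)C`.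

What would a solver with only the structures say about the height? The forecaster reasoned that an exchange of bonds through a ring of four atoms is orbitally disfavoured. It reasoned further that the migrating atom is a saturated carbon that would have to take up a flattened, five-coordinate arrangement between its two partners. A methyl transfer was thought to cost more than a hydrogen transfer, because the carbon would have no spherical orbital to bridge two partners at once. The forecaster thought that the methyl group on C3 and the ether oxygen would help only marginally. A very high barrier was therefore expected.

What does the calculation give for the height? It gives a barrier of 78.1 kcal/mol in electronic energy at B3LYP-D3/TZVP in the gas phase (above the separate reactants, each as the data set optimised it on its own). On the barrier: the blind forecast of 72.0 kcal/mol for the barrier in electronic energy at B3LYP-D3/TZVP in the gas phase (above the separate reactants, each as the data set optimised it on its own) was 6.1 kcal/mol too low.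

Where does the methyl carbon stand at the saddle point? The forecaster pictured the migrating methyl almost equidistant between O7 and C3, and it expected both bonds to C1 to be long. The calculation places C1-C3 at 2.51 Å and O7-C2 at 1.64 Å and C1-O7 at 1.95 Å at the transition state. By these distances the methyl is further from equidistant than the forecaster pictured, and stands nearer to O7 than to C3. On the new carbon-carbon bond: the forecast of 2.20 Å for C1-C3 was 0.31 Å too short. On the breaking carbon-oxygen bond: the forecast of 2.05 Å for C1-O7 was 0.10 Å too long, which counts as a hit.

How far has each bond changed in that one picture? A word on what is counted is needed here: the charges are IAO charges and the bond orders are of Wiberg's kind, in the IAO basis, at B3LYP-D3(BJ)/def2-SVP on the data set's geometries. On the two forming bonds: C1-C3 has made 42% of its change in bond order at the transition state, and O7-C2 has made 67% of its change in bond order. For the breaking bond, C1-O7 has made 54% of its change in bond order. The former double bond appears as C3-C2 with a bond order of 1.30. On the two new bonds set side by side: at the transition state, O7-C2 is further along than C1-C3. As to the position of the whole: the saddle point is central.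

What remains is the energy between the two sides and the way back. The calculation gives a reaction energy of -24.5 kcal/mol in electronic energy at B3LYP-D3/TZVP in the gas phase (between the molecules of the two sides, each as the data set optimised it on its own). For the back reaction it gives a reverse barrier in electronic energy at B3LYP-D3/TZVP in the gas phase (above the product as the data set optimised it on its own) that comes to 102.6 kcal/mol.

The answer: a barrier of 78.1 kcal/mol in electronic energy at B3LYP-D3/TZVP in the gas phase (above the separate reactants, each as the data set optimised it on its own); a reaction energy of -24.5 kcal/mol in electronic energy at B3LYP-D3/TZVP in the gas phase (between the molecules of the two sides, each as the data set optimised it on its own).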